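How far along its path does the saddle point of this ring opening lie, and where does that place it among steps of its kind?

Let us begin at the reactant end of the path, before any bond has started to change, and take only what the drawing gives us. The whole step, with its reacting atoms labelled, is `CO[C:2]1=[N:4][C@H:6](COC(C)=O)[CH2:5]1>>CO[C:2](/[N:4]=[CH:6]/COC(C)=O)=[CH2:5]`.

As drawn, from left to right, this step is a four-electron ring opening of a 1-azetine.

Now take the reactant apart, atom by atom. Its ring has four members: three carbons and one nitrogen. In `CO[C:2]1=[N:4][C@H:6](COC(C)=O)[CH2:5]1`, C2 is joined to N4 by the ring's one double bond. N4 is joined to C6 by a single bond, C6 to C5 by a single bond, and C5 to C2 by a single bond, which closes the ring.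

Next, look at what each of these atoms bears. C2 carries a methoxy group, attached through its oxygen. N4 carries nothing beyond its two ring bonds. C5 is a plain methylene with its two hydrogens. C6 carries one hydrogen and an acetoxymethyl group, which is a methylene linked through oxygen to an acetyl group, so the ester oxygen stands two bonds away from C6. C6 is also the one stereocentre of the reactant, and the drawing fixes its configuration.

Let us go through the changes bond by bond. C5-C6 breaks, and this is the one bond lost from the skeleton. C5-C2 rises to a double bond. C2-N4 drops to a single bond. N4-C6 rises to a double bond. No new link forms between atoms that were apart, so the ring simply opens into a chain.

That chain is the product, `CO[C:2](/[N:4]=[CH:6]/COC(C)=O)=[CH2:5]`. It runs C5, C2, N4, C6. C5 is now a terminal methylene, doubly bonded to C2. C2 keeps its methoxy group and has a single bond to N4. N4 is doubly bonded to C6, and C6 keeps its hydrogen and its acetoxymethyl group. The methoxy group and the ester group come through the step as they went in, and C6 is now a flat imine carbon.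

How far a bond has come means the share that it has made of its change in Wiberg bond order between the path's two ends; energies are electronic, at B3LYP-D3(BJ)/def2-SVP, in the gas phase, counted from the minimum at the reactant end of the path.

35.7 kcal/mol is the barrier, +6.2 kcal/mol the reaction energy.

At the saddle point C5-C6 measures 2.17 Å (bond order 0.55).

There the breaking bond has come 48% of its way; in its class, 284 steps computed alike, the median is 46% and eight of ten lie between 44% and 50%: this step lies inside that span.

Halved at the median of their reaction energies, -6.2 kcal/mol, these steps show a median of 45% at the saddle points of the more downhill half and of 47% in the other half: in this class the bonds have come less far at the saddle points of the more downhill steps; this step is of the less downhill half.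

Beside two other classes computed alike, from the most downhill on, each with its median reaction energy and the median of how far the bonds have come at its saddle points: 45 steps of the kind an addition of a singlet carbene to an alkyne (a cyclopropene forms): -66.8 kcal/mol, 26%; 251 steps of the kind a [2+2] cycloaddition of two ketenes to a 4-alkylidene beta-lactone (the diketene type): -30.8 kcal/mol, 33%; this step's own class, 284 steps: -6.2 kcal/mol, 46%.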